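How far along its path does the saddle point lie in this step, `C[C@@H:1]1[C:4](=[O:3])[CH2:5][CH:8]=[C:6]1c1cc(F)cc(F)c1>>C/[CH:1]=[C:6](\c1cc(F)cc(F)c1)[CH:8]=[CH2:5].[C-:4]#[O+:3]`?

Let us start with the bonds. C1-C4 and C5-C4 break; C1-C6 and C8-C5 each rise to a double bond; C6-C8 drops to a single bond; and C4-O3, drawn double in the ketone, is drawn triple in the carbon monoxide. The step drawn here, read from left to right, is a cheletropic loss of carbon monoxide from a cyclic ketone to a diene.

Now let us walk round the reactant, since every one of those labels has a place in it. The ketone `C[C@@H:1]1[C:4](=[O:3])[CH2:5][CH:8]=[C:6]1c1cc(F)cc(F)c1` is a five-membered ring holding one carbonyl group and one carbon-carbon double bond. The carbonyl carbon C4 carries O3 and has two ring neighbours, C1 and C5. C1 bears a methyl group and a hydrogen, and it is a stereocentre as drawn. C5 is a methylene carbon with two hydrogens. C5 is bonded to C8, which bears one hydrogen, and C8 is double-bonded to C6. C6 is bonded to C1 and carries the aryl group, a phenyl ring with a fluorine atom at each of its two meta positions.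

So the two bonds that break both end at C4, and C4 departs with O3 as one small molecule, `[C-:4]#[O+:3]`. The two bonds are different as drawn. C1-C4 ends at a carbon that bears the methyl group and stands next to the aryl-bearing C6. C5-C4 ends at a methylene carbon that stands next to C8, which bears only hydrogen.

What remains is an open chain of four carbons, C1, C6, C8 and C5, and that chain is the diene `[CH2:5]=[CH:8]/[C:6](=[CH:1]/C)c1cc(F)cc(F)c1`. In it C1-C6 and C8-C5 are the double bonds, and C6-C8 is the single bond joining them. C1 keeps its methyl group and its hydrogen and is no longer a stereocentre. C6 keeps the aryl group, on an inner carbon of the diene, and C8 keeps its hydrogen. C5 is now the bare methylene end of the chain. As drawn, the methyl group on C1 and the aryl group on C6 stand on the same side of their double bond.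

At B3LYP-D3(BJ)/def2-SVP in the gas phase: electronic energies, counted from the minimum at the reactant end of the path; a bond's progress is the share made of its change in Wiberg bond order between the path's two ends. 53.6 kcal/mol up to the saddle point, +29.6 kcal/mol from end to end of the path. The saddle point has C1-C4 at 2.11 Å (bond order 0.41) and C5-C4 at 2.13 Å (bond order 0.40). 58%: so far, on the mean, the two breaking bonds have come at the saddle point; over 333 steps of the class, computed alike, the median is 58%, and the middle eight tenths run from 56% to 60%: this step lies inside that span. Up to a reaction energy of +28.4 kcal/mol, their median, these steps make up the less uphill half, with saddle points at a median of 57%; the other half at 58%: within a point of each other: in this class the two halves do not part; this step is of the more uphill half. Three classes, computed alike and ordered by their median reaction energies, each with that median and, behind it, the median of how far the bonds have come at its saddle points: a 1,3-dipolar cycloaddition of a diazo compound to an alkyne, 233 steps: -44.0 kcal/mol, 27%; a ring closure of an alpha-diazoimine to a 1,2,3-triazole, 54 steps: -22.4 kcal/mol, 20%; this step's class, 333 steps: +28.4 kcal/mol, 58%. On a next step of this step's class allow for 2 points to either side of the class's median: eight of ten or more of its steps lie within that.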